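`N#CC[C@H:6]1[CH2:3][CH2:4][C:9]1=O`

C6-C3 and C4-C9 are the two bonds that have to break in `N#CC[C@H:6]1[CH2:3][CH2:4][C:9]1=O>>N#CC[CH:6]=[C:9]=O.[CH2:3]=[CH2:4]`, while C6-C9 and C3-C4 are the two that rise to double bonds. The step drawn here, read from left to right, is a [2+2] cycloreversion of a cyclobutanone to a ketene and an alkene.

What does the reactant look like? In `N#CC[C@H:6]1[CH2:3][CH2:4][C:9]1=O`, four carbons make up the ring: C6 is bonded to C3, C3 to C4, C4 to C9, and C9 to C6. All four ring bonds are single as drawn.

What sits at these four atoms? C9 is the carbonyl carbon, with a doubly bonded oxygen and no hydrogen. C6 carries one hydrogen and a cyanomethyl group, a methylene with the cyano group at its far end, and it is the one stereocentre drawn. C3 and C4 are methylene carbons with two hydrogens each.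

How do the ring bonds divide? C6-C3 and C4-C9 stand opposite each other in the ring, and these are the pair that break. C6-C9 and C3-C4 are the other opposite pair; neither of them is lost.

Does anything else change? The carbonyl oxygen, the cyanomethyl group and every hydrogen stay on the carbons that hold them in the reactant. No formal charge appears on either side.

What is new on the right? The ring is gone and two molecules stand in its place. In the ketene `N#CC[CH:6]=[C:9]=O`, C9 bears two double bonds, one to C6 and one to oxygen, and C6 is no longer a stereocentre. The other molecule, `[CH2:3]=[CH2:4]`, is ethene, with a double bond between two methylene ends.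

On geometries from B3LYP-D3(BJ)/def2-SVP throughout: electronic energies in the gas phase, with barriers from the reactant at its lowest located minimum. The barrier of this step: 51.2 kcal/mol at B3LYP/def2-SVP; 51.7 kcal/mol at B3LYP-D3(BJ)/def2-SVP; the move, +0.5 kcal/mol. Eight of ten of the 43 steps of its class computed alike show a move between -1.3 kcal/mol and -0.3 kcal/mol, with a median of -0.8 kcal/mol: this step lies over the upper end of that span. For a next step of this class computed alike: add the class's median to the barrier at B3LYP/def2-SVP and allow for 0.5 kcal/mol: in eight of ten or more of these steps the sum lay that near the barrier at B3LYP-D3(BJ)/def2-SVP. For this step the sum is 50.4 kcal/mol and the barrier at B3LYP-D3(BJ)/def2-SVP 51.7 kcal/mol: 1.3 kcal/mol apart, outside the allowance; taken as it is, the barrier at B3LYP/def2-SVP misses that at B3LYP-D3(BJ)/def2-SVP by 0.5 kcal/mol; this step is itself among the 43 steps counted.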